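Which bonds have to be made and broken in `[CH:2]#[N+:9][NH-:1].c1coc([C:5]#[CH:6])n1>>c1coc(-[c:5]2[cH:2][n:9][nH:1][cH:6]2)n1`, and what margin do I keep on a further step of the same class?

Two bonds have to be made, C2-C5 and N1-C6, and the drawing shows no atom leaving its partner. The step drawn here, read from left to right, is a 1,3-dipolar cycloaddition of a nitrile imine to an alkyne. The nitrile imine on the left is a chain of three heavy atoms: C2 carries one hydrogen and a triple bond to N9, N9 carries the formal positive charge and a single bond to N1, and N1 carries one hydrogen and the formal negative charge. The alkyne beside it is terminal: C6 carries one hydrogen, and C5 carries an oxazole ring, attached through the ring carbon that stands between the ring oxygen and the ring nitrogen. On the right stands one neutral molecule, a pyrazole linked to that oxazole at C5. The new bond C2-C5 joins the hydrogen-bearing carbon of the dipole to the oxazole-bearing carbon of the alkyne, and the new bond N1-C6 joins the negatively charged nitrogen to the alkyne's terminal carbon. C2-N9 and C5-C6, triple as drawn on the left, are bonds of the five-membered ring on the right.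

Both levels are run on one set of geometries, from B3LYP-D3(BJ)/def2-SVP; a reaction energy is the difference between the separate, relaxed molecules of the two sides; the energies are electronic, in the gas phase. For this step the calculation gives a reaction energy of -115.3 kcal/mol at B3LYP-D3(BJ)/def2-SVP and of -107.3 kcal/mol at B3LYP-D3(BJ)/def2-TZVP; that is a shift of +8.0 kcal/mol. In this class, with 384 steps counted, the shift has a median of +8.7 kcal/mol, eight of ten from +7.9 kcal/mol to +10.2 kcal/mol; this step is among those counted and lies inside that span. As to a further step of the class, add 8.7 kcal/mol to its reaction energy at B3LYP-D3(BJ)/def2-SVP to estimate the one at B3LYP-D3(BJ)/def2-TZVP, give or take 1.5 kcal/mol, as far as that span reaches from the median; what the margin covers is the shift's spread among the counted steps, not the error of either level. On this step: -115.3 kcal/mol plus 8.7 kcal/mol gives -106.6 kcal/mol; at B3LYP-D3(BJ)/def2-TZVP the calculation gives -107.3 kcal/mol, a gap of 0.7 kcal/mol, inside the margin.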